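As drawn, `CCC[C:7]#[N+:1][S-:6].N#CC[CH:4]=[CH2:3]>>CCC[C:7]1=[N:1][S:6][CH2:3][C@H:4]1CC#N` puts a propyl group on C7 of the one molecule and a cyanomethyl group on C4 of the other. As drawn, from left to right, this step is a 1,3-dipolar cycloaddition of a nitrile sulfide to an alkene.

The nitrile sulfide `CCC[C:7]#[N+:1][S-:6]` is a three-atom chain running from C7 through N1 to S6. C7 is triple-bonded to N1, N1 bears the formal positive charge, and S6, at the end of the chain, bears the formal negative charge. The alkene `N#CC[CH:4]=[CH2:3]` has its double bond between C4 and C3; C4 also carries one hydrogen, and C3 is a methylene end. Two bonds form: C7-C4 joins the carbon end of the chain to the substituted alkene carbon, and S6-C3 joins the sulfur end to the methylene end. C4-C3 drops to a single bond. C7-N1 is a double bond in the product `CCC[C:7]1=[N:1][S:6][CH2:3][C@H:4]1CC#N`, which carries no formal charges. That product holds a five-membered ring of C7, N1, S6, C3 and C4, and C4 is drawn there as a stereocentre of one configuration.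

All barriers rest on electronic energies from B3LYP-D3(BJ)/def2-SVP; as its zero a barrier has the separated molecules; the structures are the gas-phase ones throughout, and a solvent model is laid on them in single-point calculations. This step's barrier is 3.8 kcal/mol in the gas phase and 6.6 kcal/mol in a conductor-like polarizable continuum model of toluene; the shift with the change of medium is +2.8 kcal/mol. Across the 570 steps counted in this class, the median shift of the barrier is +1.4 kcal/mol; eight of ten lie between +0.9 kcal/mol and +2.3 kcal/mol; this step is one of the counted; it lies above that span. With a further step of the class in view, its barrier in the gas phase plus 1.4 kcal/mol stands for the one in the conductor-like model of toluene; the margin on that is 0.9 kcal/mol (so far does the span reach from its median); the margin speaks of the shift alone and leaves open whether the continuum model is right; at 0.9 kcal/mol the margin is over half of the median's 1.4 kcal/mol: the rule says which way the barrier shifts rather than how far. On the present step 3.8 kcal/mol plus 1.4 kcal/mol comes out at 5.2 kcal/mol; the barrier computed in the conductor-like model of toluene is 6.6 kcal/mol; the gap, 1.4 kcal/mol, lies outside the margin; with nothing added the gap would be 2.8 kcal/mol.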